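Notes to self, starting from what is drawn: `CC1=CC(=O)/C(=C(/C)Nc2ccc3cn(C[CH:9]=[CH2:8])nc3c2)C(=O)O1.Fc1ccc([C:2]#[N+:1][O-:4])cc1>>CC1=CC(=O)/C(=C(/C)Nc2ccc3cn(C[C@H:9]4[CH2:8][C:2](c5ccc(F)cc5)=[N:1][O:4]4)nc3c2)C(=O)O1`. On the left the substrate carries an allyl group on a ring nitrogen of its fused bicycle. C9 is the inner alkene carbon, bonded to the ring-side methylene, and C8 is the terminal methylene. The other reactant, the fluorophenyl nitrile oxide, has C2 joined to the fluorophenyl ring and triply bonded to N1, and N1 is bonded to O4. N1 carries the formal plus charge and O4 the formal minus charge. On the right, C8-C2 is a new bond and C9-O4 is a new bond. C8-C9 drops to a single bond, and C2-N1 is drawn as a double bond. The product holds a new five-membered ring with one nitrogen and one oxygen in it. The far end of the substrate, with its pyranone ring, looks the same on both sides.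

Read left to right, the step is a cycloaddition of a nitrile oxide to a terminal alkene.

The forecaster was shown the structures, the bonds that change, the method and what was asked, and no number. The forecaster reasoned that the alkene was essentially unactivated. The forecaster judged the nitrile oxide to be a high-energy species and the reaction to be strongly exothermic, so it expected an early transition state. The cost of bending at C2 and N1 should be partly repaid by early bonding. The forecaster reasoned that a barrier in electronic energy would carry no thermal or entropic penalty. For the two contacts, the forecaster expected the carbon-carbon bond to be ahead of the carbon-oxygen bond. The forecaster thought that bonding to the terminal carbon C8 would drive the process. The oxygen end should sit further out, since C9 was expected to be more hindered and the oxygen would have a wider gap to reach across.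

Now the calculation. The origin of both energies and geometries is OrbMol v2, which is a neural network potential. The potential imitates ωB97M-V with def2-TZVPD. A small network taught on similar steps at the potential's target DFT level corrected both geometries and energies. Gas-phase electronic energy is meant, counted from the separate molecules.

For the step as drawn, the optimised structures give a -52.0 kcal/mol reaction energy between the separated, relaxed molecules of the two sides. As for the height, the computation shows a barrier of 9.1 kcal/mol; the blind forecast of 10.0 kcal/mol for the barrier lay 0.9 kcal/mol too high. The path was followed from one initial conformer.

Next, the bonds themselves. GFN2-xTB gave charges and Wiberg bond orders. The two new bonds come in with a C8-C2 bond order of 0.28 in the transition state and a C9-O4 bond order of 0.20. Beside them stand a C8-C9 bond order of 1.68, a C2-N1 bond order of 2.05 and an N1-O4 bond order of 1.39.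

Then the distances. The product gives the scale, with C8-C2 at 1.51 Å at the product end of the path and C9-O4 measuring 1.44 Å at the product end of the path. The carbon-carbon contact comes out with C8-C2 at 2.16 Å in the transition structure; the forecast of 2.26 Å for C8-C2 ended up 0.10 Å too long. On the oxygen side the optimised structure shows C9-O4 measuring 2.25 Å in the transition structure; the guess of 2.42 Å for C9-O4 turned out 0.17 Å too long.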